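The bonds to be made and broken can be read off `C/[N+:3]([CH2-:1])=[CH:9]/C#N.FC(F)(F)C(F)(F)[CH:6]=[CH2:8]>>C[N:3]1[CH2:1][CH2:8][C@@H:6](C(F)(F)C(F)(F)F)[C@@H:9]1C#N`. C9-C6 forms and C1-C8 forms, both in the same step, and the drawing holds no bond that breaks outright. C6-C8 drops to a single bond.

Start with the partner that carries the charges, `[CH2-:1]/[N+:3](C)=[CH:9]\C#N`. Its nitrogen, N3, has a formal positive charge and holds three groups: a methyl group, the methylene end C1 with its formal negative charge, and C9, joined to N3 by a double bond. C9 bears one hydrogen and the cyano group. The chain C1, N3, C9 therefore has a carbon at each end, with the nitrogen in the middle, and these two end carbons are the atoms that take up the new bonds.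

The other partner, `[CH2:8]=[CH:6]C(F)(F)C(F)(F)F`, is a terminal alkene. C8 is its methylene end, and C6 bears one hydrogen and the pentafluoroethyl group.

The labels fix how the two partners are joined. C1-C8 is the new bond between the two methylene ends, and C9-C6 is the new bond between the two substituted carbons. The product, `C[N:3]1[CH2:1][CH2:8][C@@H:6](C(F)(F)C(F)(F)F)[C@@H:9]1C#N`, is a saturated five-membered ring made of N3, C1, C8, C6 and C9. The cyano group and the pentafluoroethyl group stand on neighbouring ring carbons, and both of these carbons are drawn as defined stereocentres. N3 keeps its methyl group and is drawn with three single bonds, and no formal charge remains anywhere in the product.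

The saddle point of this step has the endo shape. What remains to be asked is how high the barrier at this one saddle point stands.

Each number in a solvent rests on single points at the gas-phase geometries, in electronic energy at B3LYP-D3(BJ)/def2-SVP, and is set against the gas phase; the barrier is counted from the complex of the two partners; up to 0.5 kcal/mol counts as about the same. For this step the calculation finds a barrier of 3.3 kcal/mol in the gas phase. In acetonitrile the conductor-like model raises the barrier by 0.1 kcal/mol and SMD raises it by 0.1 kcal/mol: both count as about the same as in the gas phase. In toluene the conductor-like model leaves the barrier unchanged to the tenth of a kcal/mol and SMD leaves it unchanged to the tenth of a kcal/mol: both count as about the same as in the gas phase. Acetonitrile and toluene leave the barrier about where the other does, 0.1 kcal/mol apart, both in the conductor-like model. The charges are IAO charges. The labelled atoms are, as drawn, the nitrogen N3, the carbons C1 and C9 on either side of it, and the alkene carbons C6 and C8; at these atoms C9-C6 forms, C1-C8 forms and C6-C8 drops to a single bond. At the transition state the labelled atoms bear about as much charge, signs aside, as at the reactant end of the path. Of every 100 steps computed alike whose labelled atoms bear about as much charge, signs aside, at the transition state, acetonitrile in the conductor-like model lowers the barrier in 48, leaves it about the same in 35 and raises it in 17: this step is one of the 35 with about the same barrier; in SMD acetonitrile leaves this step's barrier about the same.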